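In the step `CO[B:1](OC)[CH2:4]/[CH:9]=[CH:7]/Cl.C[CH:5]=[O:3]>>CO[B:1](OC)[O:3][C@@H:5](C)[C@H:7](Cl)[CH:9]=[CH2:4]`, which bonds have to be made and broken, and between which labelled atoms? The step drawn here, read from left to right, is an allylboration of an aldehyde. The bonds to be made are C7-C5 and B1-O3, and the bond to be broken is C4-B1. The boron compound is a boronic ester: B1 carries two methoxy groups and the methylene carbon C4, and C4 is joined to C9, which is double-bonded to C7. C7 bears the chlorine atom and one hydrogen. The aldehyde is acetaldehyde, whose carbonyl carbon C5 bears a methyl group and one hydrogen and is double-bonded to O3. C7-C9 drops to a single bond, C9-C4 rises to a double bond, and O3-C5 drops to a single bond. At the saddle point, the reacting atoms form a ring of six atoms, a boat. In the product, B1 bears three oxygen atoms, C5 bears O3, C7, its methyl group and its hydrogen, C7 bears C5, C9, chlorine and hydrogen, and C4 is a methylene end. Measured from the separated molecules, the two barriers share one level, B3LYP-D3(BJ)/def2-SVP in the gas phase, which also gave geometries and harmonic frequencies; in this class two molecules meet at the saddle point. A barrier with zero-point energy is the electronic barrier plus the change in the energy that vibrations retain at absolute zero. This step's barrier goes from 7.6 kcal/mol in electronic energy to 9.4 kcal/mol with zero-point energy: by +1.8 kcal/mol. +1.9 kcal/mol is the median correction over 56 of the class's steps, and +1.4 kcal/mol to +2.4 kcal/mol holds four in five of them; the step told here lies inside that range. To estimate a further step of this class, add 1.9 kcal/mol to its electronic barrier and expect to be within 0.5 kcal/mol, as for at least four in five counted steps. Applied here the rule yields 9.5 kcal/mol, the calculation 9.4 kcal/mol; that leaves 0.1 kcal/mol, which is inside the margin. With the geometries unchanged, a better level, ωB97M-V/def2-TZVP, gives this step an electronic barrier of 14.6 kcal/mol.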